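A: Here is the step as drawn: `O=C1CC[C@@H]([C@@H:2]2[C@H]([C@@H](C(C)(O)C)CC[C@]12C)O)C.[N:1]1([O:5])C(=O)c2ccccc2C1=O>>C[C@]12CC[C@H](C(O)(C)C)[C@H](O)[C:2]1[C@H](CCC2=O)C.[N:1]1([OH:5])C(c2c(C1=O)cccc2)=O`.

B: What stands on each side?

A: The substrate has two fused six-membered rings, a ketone and two hydroxyl groups. C2 is a ring-fusion carbon and carries H2. The phthalimide oxyl carries O5 on N1. On the right, the former H2 sits on O5. So the C2-H2 bond breaks and the H2-O5 bond forms.

A: The drawing shows a hydrogen atom transfer to the phthalimide N-oxyl radical.

B: What would somebody forecast from that alone?

A: The forecaster saw the structures, the bonds that change, the method and what was asked, but no number. The forecaster reasoned that the new oxygen-hydrogen bond should be weaker than an unactivated tertiary carbon-hydrogen bond, which would make the step uphill.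

B: And C2 itself?

A: The forecaster judged that C2 would gain stabilisation only from its three alkyl-type neighbours. It argued that the ketone would offer no direct delocalisation. It thought that the ketone and the neighbouring hydroxyl group would slightly disfavour a polar transition state. It expected the flat radical to pay something for approaching past the groups around C2.

B: Anything on the partners before reaction?

A: The forecaster assumed that a substrate hydroxyl group would bind the radical oxygen, and that releasing this contact should raise the barrier. It expected the loss of zero-point energy in the stretching carbon-hydrogen bond to lower the barrier. It also expected a small entropy change. The forecaster concluded with one figure for the free energy barrier.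

B: And the geometry?

A: The forecaster reasoned that an uphill step should have a somewhat late transition state. It expected H2 closer to O5 than to C2. It guessed a length for each of the two bonds.

B: What does the calculation give?

A: For the energies, the measure is gas-phase free energy (1 atm, 298 K, Grimme's treatment of low modes), from the complex of both partners. OrbMol v2 (a neural network potential) produced both energies and geometries. The potential was built to copy ωB97M-V/def2-TZVPD. A small network taught on similar steps at the potential's target DFT level corrected each electronic energy. This step has a reaction energy that comes to 12.4 kcal/mol from one end of the path to the other, the products staying together as one complex.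

B: How high is the climb?

A: The saddle point gives a barrier of 18.5 kcal/mol, and the blind guess of 18.0 kcal/mol for the barrier ended up 0.5 kcal/mol too low. The start is one located arrangement of the partners, in one conformer, which need not be the lowest.

B: What happens at the radical oxygen's own bond to nitrogen?

A: N1-O5 shows N1-O5 at 1.25 Å at the reactant end, an N1-O5 distance of 1.32 Å at the saddle point and an N1-O5 distance of 1.36 Å at the path's end.

B: Now C2-H2.

A: The substrate shows C2-H2 of length 1.09 Å at the path's reactant end. Next comes a C2-H2 distance of 1.33 Å at the transition state, and the forecast of 1.30 Å for C2-H2 turned out 0.03 Å too short.

B: And H2-O5?

A: The product shows H2-O5 of length 0.98 Å at the product end of the path. Beside it stands an H2-O5 distance of 1.23 Å in the transition structure, and the guess of 1.21 Å for H2-O5 lay 0.02 Å too short. The thermal terms stem from the potential without the correction.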